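`C[C@@H:3]1[C:7](C(F)(F)F)=[CH:2][CH2:8][S:6]1(=O)=O`

A methyl group and one hydrogen sit on C3 in `C[C@@H:3]1[C:7](C(F)(F)F)=[CH:2][CH2:8][S:6]1(=O)=O>>C/[CH:3]=[C:7](/C(F)(F)F)[CH:2]=[CH2:8].O=[S:6]=O`, and the trifluoromethyl group sits on C7, the ring neighbour of C3. C3 is a stereocentre, the one such carbon in the starting material. The other reacting carbon, C8, carries two hydrogens and no other group, and its ring neighbour C2 carries one hydrogen. Between C3 and C8 stands S6, which bears two oxygens on double bonds. The starting material is a five-membered ring made of S6 and four carbons, and the one carbon-carbon double bond of the ring joins C7 to C2.

The reaction opens this ring and takes the sulfur out of it. C3-S6 and C8-S6 break, and S6 leaves with both its oxygens as sulfur dioxide. The carbon product is an open-chain diene. In it C3-C7 rises to a double bond, C2-C8 rises to a double bond, and C7-C2 drops to a single bond. C3 is no longer a stereocentre, and C8 is now a terminal methylene end.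

This reaction's class has a card (the numbers of one class's reactions, counted together), which rests on 36 reactions of our own computing; each is, as drawn, a cheletropic loss of sulfur dioxide from a 3-sulfolene to a diene; they all start from a 2-methyl-3-sulfolene with a group at position 3, or a 2-phenyl-3-sulfolene with a group at position 3 or 4; of each the card counts the path that forms the new stereogenic double bond in the (E) form. Measured from the minimum at the reactant end of the path, every barrier here is an electronic energy at ωB97M-V/def2-TZVP//B3LYP-D3(BJ)/def2-SVP in the gas phase. With 36.9 kcal/mol as their median, eight of ten of the card's barriers fall between 29.6 kcal/mol and 38.4 kcal/mol. For a member left out, the estimate by the others' median lies 2.7 kcal/mol from its calculated barrier on the mean; it comes within two kcal/mol for 53% of the members. The card's estimate for this reaction, made without it, comes to 36.9 kcal/mol. This reaction's barrier from the calculation itself is 38.1 kcal/mol. Of the card's barriers eight in ten fill a range, and this one lies inside it. The estimate missed by 1.2 kcal/mol, too low; that is smaller than the card's mean error of 2.7 kcal/mol. The card tells the two breaking bonds by their length: in each of its reactions the shorter one and the longer one; at the saddle point, for the shorter breaking bond (C3-S6 here) eight of ten of the card's reactions have 2.13 Å to 2.29 Å, the card estimates 2.22 Å, and the calculation gives 2.34 Å; for the longer breaking bond (C8-S6 here) eight of ten of the card's reactions have 2.41 Å to 2.49 Å, the card estimates 2.46 Å, and the calculation gives 2.40 Å.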